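What happens to the carbonyl oxide in `FC(F)C/[C:1](=[O+:8]/[O-:7])[CH2:6]C(F)F>>FC(F)C/[C:1]([O:8][OH:7])=[CH:6]\C(F)F`? Let us read the reactant, `[O-:7][O+:8]=[C:1](CC(F)F)[CH2:6]C(F)F`, outward from C1. This carbon carries two like groups, each a methylene carbon that bears a difluoromethyl group. C1 also carries O8 by a double bond; O8 has the formal positive charge, and O7, bonded to O8, has the formal negative charge. One of the two methylene carbons is C6, which holds H6 and one further hydrogen. As drawn, from left to right, this step is a 1,4-shift of a hydrogen from the syn alkyl group of a carbonyl oxide to its end oxygen. Now for the bonds, beginning at the hydrogen. The H6-C6 bond breaks and the H6-O7 bond forms, which carries H6 from carbon to the end oxygen. C6-C1 rises to a double bond. C1-O8 drops to a single bond, and both formal charges are gone. The product, `[OH:7][O:8]/[C:1](=[CH:6]/C(F)F)CC(F)F`, is a hydroperoxide: C1 now bears a chain through O8 to O7, O7 bears the former H6, and C6 bears one hydrogen beside its difluoromethyl group. Gas phase, electronic energies, barriers from the reactant at its lowest located minimum; the geometries come from B3LYP-D3(BJ)/def2-SVP. From B3LYP-D3(BJ)/def2-SVP to B3LYP-D3(BJ)/def2-TZVP this step's barrier goes from 15.9 kcal/mol to 17.2 kcal/mol: by +1.3 kcal/mol. In its class, 52 steps computed alike, the same change comes to +1.3 kcal/mol in the median and to between +0.6 kcal/mol and +1.8 kcal/mol in eight of ten: this step lies inside that span. Take the barrier at B3LYP-D3(BJ)/def2-SVP of a next step computed alike and add the median of its class; the barrier at B3LYP-D3(BJ)/def2-TZVP should lie within 0.7 kcal/mol of that: it held in eight of ten or more of these steps. Left as it stands, this step's 15.9 kcal/mol at B3LYP-D3(BJ)/def2-SVP lies 1.3 kcal/mol from its barrier at B3LYP-D3(BJ)/def2-TZVP; once the median is added the distance is 0.0 kcal/mol (the sum: 17.2 kcal/mol): within the allowance. This step belongs to the 52 steps counted.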